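Take one fluorine off the trifluoromethyl group and put a hydrogen in its place: that is the single change, and it turns `C#CC(F)(F)F` into `C#CC(F)F`. The partner in both reactions is `C/[N:9]=[N+:3](\C)[N-:5]C(=O)OC`, a chain of three nitrogens, N5, N3 and N9, with a formal plus charge on N3 and a formal minus charge on N5. N5 carries the carbonyl group with its methoxy end, while N3 and N9 each carry a methyl group.

Where does the varied group sit? You can read that off the reaction of the trifluoromethyl member: `COC(=O)[N-:5]/[N+:3](C)=[N:9]/C.FC(F)(F)[C:4]#[CH:2]>>COC(=O)[N:5]1[N:3](C)[N:9](C)[C:4](C(F)(F)F)=[CH:2]1`. The group stands on C4, and C4 gains a bond in this step. N9-C4 forms, N5-C2 forms, and a ring of five atoms closes. C2, the neighbour of C4, carries a hydrogen in both members.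

That leaves you with some open questions. Does the barrier move at all? Does N9-C4, the new bond at the altered carbon, respond to the change? Does N5-C2, at the other end of the alkyne, respond too? And what happens to the charge on C4?

Start with the barrier, and with how we count it: unless something else is named, an energy here is an electronic energy at ωB97M-V/def2-TZVP on geometries from B3LYP-D3(BJ)/def2-SVP in the gas phase, and a barrier is counted from the separated molecules. For this pair, from the trifluoromethyl member to the difluoromethyl member the barrier in electronic energy above the separated molecules at ωB97M-V/def2-TZVP//B3LYP-D3(BJ)/def2-SVP in the gas phase goes up by 1.2 kcal/mol, from 6.0 kcal/mol to 7.2 kcal/mol.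

Now go to the two saddle points. For everything we say about them, bond orders are Wiberg bond orders in the IAO basis and charges are IAO charges, at B3LYP-D3(BJ)/def2-SVP. Where on the path does each one stand? The transition state is early in both members.

What about the bond at the altered carbon, N9-C4, and its partner N5-C2? N5-C2 at the transition state of the trifluoromethyl member, 2.12 Å, is shorter than N9-C4, 2.22 Å. Turn to the other member: N9-C4 at the transition state of the difluoromethyl member, 2.21 Å, is longer than N5-C2, 2.10 Å. Across the pair, the two members are about the same in the N9-C4 distance, the N5-C2 distance, the charge on N9 and the charge on N5, all at the transition state.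

What about the carbon that holds the varied group? The charge on C4 at the transition state of the trifluoromethyl member, -0.13 e, is more negative than that at the transition state of the difluoromethyl member, -0.10 e. And its neighbour C2? The calculation has a charge of -0.12 e on C2 at the transition state of the trifluoromethyl member, beside a charge of -0.14 e on C2 at the transition state of the difluoromethyl member.

Where does each step end? Each ends in the five-membered ring, with the varied group on C4. Comparing the two end points, the reaction energy in electronic energy between the separate, relaxed molecules of the two sides at ωB97M-V/def2-TZVP//B3LYP-D3(BJ)/def2-SVP in the gas phase for the trifluoromethyl member, -68.9 kcal/mol, is lower than that for the difluoromethyl member, -67.3 kcal/mol.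

One last look at the pair of barriers: the barrier in electronic energy above the separated molecules at B3LYP-D3(BJ)/def2-SVP in the gas phase for the trifluoromethyl member, 0.7 kcal/mol, and that for the difluoromethyl member, 1.3 kcal/mol, are about the same.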